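The reaction `N[C:1](=O)[CH:8](N)/[C:6](N)=[N:7]\O>>N[C:1](=O)[N:7](O)/[C:6](N)=[CH:8]/N` starts from a molecule in which a carboxamide group, with its carbonyl carbon C1, is attached to C8, and C8 also bears an amino group and one hydrogen. Next to C8 stands C6, which carries a second amino group and is doubly bonded to N7, and N7 bears a hydroxyl group. By its class are meant the steps of two public data sets, computed anew, that share its pattern of bonds formed, broken and changed in order between the same elements. The four reacting atoms are linked in the open chain C1, C8, C6, N7, with the carboxamide carbon at one end and the hydroxyl-bearing nitrogen at the other. C8 is a saturated carbon with four single bonds: to C1, to C6, to its amino nitrogen and to its hydrogen. The one carbon-nitrogen double bond of the chain lies between C6 and N7. In this step the carboxamide group stays whole and changes its point of attachment: C8-C1 breaks, and C1-N7 is the new bond. C6-N7 drops to a single bond, and C8-C6 rises to a double bond. Every hydrogen stays on the atom that bears it in the reactant, and neither amino group on the chain takes part in a bond change. At the saddle point the reacting atoms C1, C8, C6 and N7 form a ring of four atoms. New in the product is a nitrogen N7 that bears the carboxamide group beside its hydroxyl group, which places C1 between two nitrogens, and a carbon-carbon double bond between C6 and C8 with an amino group on each of its two carbons.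

Barriers from the minimum at the reactant end of the path, in electronic energy, in the gas phase, on geometries optimised at B3LYP-D3(BJ)/def2-SVP. This step's barrier is 76.5 kcal/mol at B3LYP/def2-SVP and 75.5 kcal/mol at B3LYP-D3(BJ)/def2-SVP: it moves by -1.0 kcal/mol. The 282 steps of its class computed alike show -0.1 kcal/mol in the median for that change, eight of ten between -0.8 kcal/mol and +0.5 kcal/mol: this step lies under the lower end of that span. The class's median move, -0.1 kcal/mol, is small: what counts on a next step of this class computed alike is the allowance: the barrier at B3LYP/def2-SVP with the median added came within 0.7 kcal/mol of the barrier at B3LYP-D3(BJ)/def2-SVP in eight of ten or more of these steps. For this step the sum is 76.4 kcal/mol and the barrier at B3LYP-D3(BJ)/def2-SVP 75.5 kcal/mol: 0.9 kcal/mol apart, outside the allowance; taken as it is, the barrier at B3LYP/def2-SVP misses that at B3LYP-D3(BJ)/def2-SVP by 1.0 kcal/mol; this step is itself among the 282 steps counted.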